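`Fc1cccc([C:3](=[O:7])[CH2:4][B:6]2OCCCO2)c1`

Start with the left side as drawn. C3 is a ketone carbon: it holds O7 by a double bond, and its other two neighbours are C4 and a phenyl ring with a fluorine meta to C3. C4 is a methylene carbon, with two hydrogens, and it joins C3 to B6. B6 belongs to a six-membered ring made of boron, two oxygens and three carbons, so on the left boron has C4 and two ring oxygens as its neighbours. O7 has C3 as its sole neighbour.

Drawn out in full, the step is `Fc1cccc([C:3](=[O:7])[CH2:4][B:6]2OCCCO2)c1>>Fc1cccc([C:3]([O:7][B:6]2OCCCO2)=[CH2:4])c1`.

As drawn, from left to right, this step is a 1,3-shift of boron from carbon to oxygen in an alpha-boryl ketone.

Reading across the arrow: B6-O7 forms and B6-C4 breaks. C3-O7 drops to a single bond, and C4-C3 rises to a double bond. On the right side boron has three oxygen neighbours, O7 and the two ring oxygens, and C4 is a methylene end with C3 as its sole heavy neighbour. O7 now bridges C3 and B6. The ring on boron is drawn alike on both sides, the fluorinated phenyl ring too, and no hydrogen changes its place. So the whole change happens among four atoms: B6 and the chain C4, C3, O7, with boron passing from one end of that chain to the other.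

One note for later use: the setting, unless another is named: electronic energy, B3LYP-D3(BJ)/def2-SVP, the gas phase, with a barrier measured from the minimum at the reactant end of the path. Second note: bond orders are Wiberg bond orders in the IAO basis.

The atom to watch is B6, with its bonds to C4 and O7. Where does the transition state lie? The transition state is reached at 47% of the stretch of the path in which the bonds change. Look at B6 there, through its bonds to O7 and C4. Once 47% of the stretch of the path in which the bonds change lies behind, the electronic energy at B3LYP-D3(BJ)/def2-SVP in the gas phase has come to 27.1 kcal/mol above the minimum at the reactant end of the path; B6-O7 measures 1.57 Å (bond order 0.65), B6-C4 measures 1.88 Å (0.51).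

How high is the barrier? The climb comes out as a 27.1 kcal/mol barrier above the minimum at the reactant end of the path, in electronic energy at B3LYP-D3(BJ)/def2-SVP in the gas phase. Beside it stands a 25.8 kcal/mol barrier above the minimum at the reactant end of the path, in electronic energy at ωB97M-V/def2-TZVP//B3LYP-D3(BJ)/def2-SVP in the gas phase.

Where does this transition state stand between early and late? Early or late is judged here by the bond orders: on average the two forming and breaking bonds have come 53% of their way at the transition state (early under 40%, late over 60%), which makes it central; the place on the way, in per cent of the stretch, is a second measure. The path has a single stage.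

Then back to B6 and its bonds to O7 and C4, towards the close of the stretch. Once 99% of the stretch of the path in which the bonds change lies behind, the electronic energy at B3LYP-D3(BJ)/def2-SVP in the gas phase has come to 1.2 kcal/mol below the minimum at the reactant end of the path; B6-O7 measures 1.39 Å (bond order 0.96), B6-C4 measures 2.65 Å (0.02). Worth noting: the point at 99% of that stretch is not the path's end: its energy stands 9.1 kcal/mol above the minimum at the product end of the path. The step comes with a reaction energy that comes to -10.3 kcal/mol between the minima at the two ends of the path, in electronic energy at B3LYP-D3(BJ)/def2-SVP in the gas phase.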